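In `C[O:6][C@H:4](O)[C:7](C)(C)[C:8]#N` the carbon C4 carries a hydrogen, a hydroxyl group and the methoxy oxygen O6, and it is bonded to C7. The quaternary carbon C7 bears two methyl groups and the cyano carbon C8. The products are `C[C:7](C)=[CH:4]O` and `C[O:6][C:8]#N`, so the methoxy group and the cyano group leave neighbouring carbons and end up joined to each other. Read bond by bond, C4-O6 breaks, C7-C8 breaks, and O6-C8 forms. C7-C4 rises to a double bond, which leaves the hydroxyl group on an alkene carbon in the enol fragment. At the saddle point the reacting atoms O6, C4, C7 and C8 form a ring of four atoms. The saddle point and the minima on both sides of it were optimised at B3LYP-D3(BJ)/def2-SVP in the gas phase; each further level enters as a single point on those structures. How high is the barrier of such an exchange, and by how much does the number differ from one level to another? As for the convention of the energies, barriers are counted from the minimum at the reactant end of the path; unless something else is named they are given in electronic energy, in the gas phase, at B3LYP-D3(BJ)/def2-SVP. For the fragmentation the geometry's own level gives a 68.4 kcal/mol barrier in electronic energy above the minimum at the reactant end of the path at B3LYP-D3(BJ)/def2-SVP in the gas phase, and the two fragments lie at a 28.7 kcal/mol reaction energy in electronic energy between the minima at the two ends of the path at B3LYP-D3(BJ)/def2-SVP in the gas phase. What does the dispersion term contribute to this barrier? With the term left out the result is a 68.7 kcal/mol barrier in electronic energy above the minimum at the reactant end of the path at B3LYP/def2-SVP//B3LYP-D3(BJ)/def2-SVP in the gas phase. At B3LYP-D3(BJ)/def2-SVP, in electronic energy, the D3(BJ) dispersion term moves the barrier, counted from the minimum at the reactant end of the path, by 0.3 kcal/mol, which counts as about the same. The reaction energy of the same level is a 27.9 kcal/mol reaction energy in electronic energy between the minima at the two ends of the path at B3LYP/def2-SVP//B3LYP-D3(BJ)/def2-SVP in the gas phase. The next level in the series yields a 77.4 kcal/mol barrier in electronic energy above the minimum at the reactant end of the path at M06-2X/def2-TZVP//B3LYP-D3(BJ)/def2-SVP in the gas phase, beside a 30.9 kcal/mol reaction energy in electronic energy between the minima at the two ends of the path at M06-2X/def2-TZVP//B3LYP-D3(BJ)/def2-SVP in the gas phase. Set against the geometry's own level, in electronic energy in the gas phase, the change from B3LYP-D3(BJ)/def2-SVP to M06-2X/def2-TZVP//B3LYP-D3(BJ)/def2-SVP raises the barrier, counted from the minimum at the reactant end of the path, by 9.0 kcal/mol. The remaining level returns a 74.7 kcal/mol barrier in electronic energy above the minimum at the reactant end of the path at ωB97M-V/def2-TZVP//B3LYP-D3(BJ)/def2-SVP in the gas phase, and for the fragments a 32.3 kcal/mol reaction energy in electronic energy between the minima at the two ends of the path at ωB97M-V/def2-TZVP//B3LYP-D3(BJ)/def2-SVP in the gas phase. In electronic energy in the gas phase, the change from B3LYP-D3(BJ)/def2-SVP to ωB97M-V/def2-TZVP//B3LYP-D3(BJ)/def2-SVP raises the barrier, counted from the minimum at the reactant end of the path, by 6.3 kcal/mol.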